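`Br/[CH:5]=[CH:3]/COC/[CH:6]=[CH:4]/[CH:1]=[CH2:9]`

Two carbon-carbon bonds have to be made in this step: C9-C5 forms and C6-C3 forms. Nothing is broken outright. In the drawn structures C9-C1, C4-C6 and C5-C3 each drop to a single bond, and C1-C4 rises to a double bond. The reactant `Br/[CH:5]=[CH:3]/COC/[CH:6]=[CH:4]/[CH:1]=[CH2:9]` carries both reacting parts in one chain. The four carbons C9, C1, C4 and C6 make up a diene at one end, the bromine-bearing alkene C5-C3 stands at the other end, and an ether bridge joins C6 to C3. The product `Br[C@@H:5]1[CH2:9][CH:1]=[CH:4][C@@H:6]2COC[C@H:3]21` is therefore bicyclic: a six-membered carbocycle with bromine on C5, and a five-membered ring that holds the oxygen. The two rings share one bond. The saddle point treated here is the one of trans shape.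

The saddle point and the minima on both sides were optimised at B3LYP-D3(BJ)/def2-SVP; the other levels enter as single points on those geometries. What remains open is a matter of numbers. How high is the barrier at the geometry's own level? What does each of the other levels give for it, and by how much does each differ? On the convention, barriers are counted from the reactant at its lowest located minimum; unless something else is named they are given in electronic energy, in the gas phase, at B3LYP-D3(BJ)/def2-SVP.

For the barrier, on the geometries optimised at B3LYP-D3(BJ)/def2-SVP, the saddle point's and those of the minima on both sides, the barrier in electronic energy above the reactant at its lowest located minimum in the gas phase comes to 25.8 kcal/mol at B3LYP-D3(BJ)/def2-SVP, 28.0 kcal/mol at M06-2X/6-31G(d), 23.4 kcal/mol at PBE0-D3(BJ)/def2-SVP, 25.2 kcal/mol at PBE0-D3(BJ)/def2-TZVP, 30.2 kcal/mol at ωB97M-V/def2-TZVP and 32.0 kcal/mol at ωB97X-D/def2-TZVP.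

The reaction energies are a separate matter. The geometry's own level yields a reaction energy in electronic energy between the separate, relaxed molecules of the two sides at B3LYP-D3(BJ)/def2-SVP in the gas phase that comes to -35.0 kcal/mol. Among the single points, one returns a reaction energy in electronic energy between the separate, relaxed molecules of the two sides at M06-2X/6-31G(d)//B3LYP-D3(BJ)/def2-SVP in the gas phase that comes to -40.6 kcal/mol. Two further values come as a reaction energy in electronic energy between the separate, relaxed molecules of the two sides at PBE0-D3(BJ)/def2-SVP//B3LYP-D3(BJ)/def2-SVP in the gas phase that comes to -45.4 kcal/mol and a reaction energy in electronic energy between the separate, relaxed molecules of the two sides at PBE0-D3(BJ)/def2-TZVP//B3LYP-D3(BJ)/def2-SVP in the gas phase that comes to -40.9 kcal/mol. The remaining pair consists of a reaction energy in electronic energy between the separate, relaxed molecules of the two sides at ωB97M-V/def2-TZVP//B3LYP-D3(BJ)/def2-SVP in the gas phase that comes to -38.5 kcal/mol and a reaction energy in electronic energy between the separate, relaxed molecules of the two sides at ωB97X-D/def2-TZVP//B3LYP-D3(BJ)/def2-SVP in the gas phase that comes to -37.0 kcal/mol.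

The shifts of the barrier against the geometry's own level come next, in the same order. Going from B3LYP-D3(BJ)/def2-SVP to M06-2X/6-31G(d)//B3LYP-D3(BJ)/def2-SVP, in electronic energy in the gas phase, raises the barrier, counted from the reactant at its lowest located minimum, by 2.2 kcal/mol. Going from B3LYP-D3(BJ)/def2-SVP to PBE0-D3(BJ)/def2-SVP//B3LYP-D3(BJ)/def2-SVP, in electronic energy in the gas phase, lowers the barrier, counted from the reactant at its lowest located minimum, by 2.3 kcal/mol. Going from B3LYP-D3(BJ)/def2-SVP to PBE0-D3(BJ)/def2-TZVP//B3LYP-D3(BJ)/def2-SVP, in electronic energy in the gas phase, moves the barrier, counted from the reactant at its lowest located minimum, by 0.6 kcal/mol, which counts as about the same. Going from B3LYP-D3(BJ)/def2-SVP to ωB97M-V/def2-TZVP//B3LYP-D3(BJ)/def2-SVP, in electronic energy in the gas phase, raises the barrier, counted from the reactant at its lowest located minimum, by 4.4 kcal/mol. Going from B3LYP-D3(BJ)/def2-SVP to ωB97X-D/def2-TZVP//B3LYP-D3(BJ)/def2-SVP, in electronic energy in the gas phase, raises the barrier, counted from the reactant at its lowest located minimum, by 6.3 kcal/mol.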